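The forecaster thought of the two ends of one chain on seeing this step: `COC(=O)[C:6](/[CH:7]=[N:1]/C)=[N+:2]=[N-:5]>>COC(=O)[c:6]1[cH:7][n:1](C)[n:5][n:2]1`. The step drawn here, read from left to right, is a ring closure of an alpha-diazoimine to a 1,2,3-triazole.

Start at one end of that chain. N1 carries a methyl group and is drawn double-bonded to C7. C7 is joined to C6, and C6 carries the ester group and the diazo unit, in which N2 stands between C6 and the terminal N5. On the right of the arrow N1-N5 forms. The drawn product is a ring of five atoms, with the methyl group on a nitrogen and the ester group on a carbon.

What should set the closure going? The forecaster reasoned that N1 would swing its lone pair onto N5. It pictured the imine nitrogen as the nucleophilic end and the diazo terminus as the electrophilic end. The forecaster assumed that the two ends would be held close once the single bond between C6 and C7 reached the closing conformation. The ester group should make N5 a better acceptor. The methyl group on N1 should make that lone pair somewhat more nucleophilic.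

How high should the climb be? Part of it was thought to come from twisting the chain out of its extended form into the closing one. The forecaster expected the barrier to stay under what the loss of dinitrogen would need.

What should the top of the climb look like? The forecaster reasoned that forming the triazole would be strongly downhill. It argued that such an exothermic closure should have an early transition state. The new bond should then still be long, and the shifts of bond order around the ring should still lie ahead.

How high is the climb in the calculation? Unless something else is named, an energy here is an electronic energy at ωB97M-V/def2-TZVP on geometries from B3LYP-D3(BJ)/def2-SVP in the gas phase, and a barrier is counted from the reactant at its lowest located minimum. The path runs in one stage, with a single imaginary frequency of 173i cm-1 at its top. On the geometries optimised at B3LYP-D3(BJ)/def2-SVP, the saddle point's and those of the minima on both sides, the barrier in electronic energy above the reactant at its lowest located minimum in the gas phase comes to 7.4 kcal/mol at B3LYP-D3(BJ)/def2-SVP, 8.4 kcal/mol at B3LYP-D3(BJ)/def2-TZVP, 8.8 kcal/mol at ωB97X-D/def2-SVP, 10.0 kcal/mol at ωB97X-D/def2-TZVP and 9.6 kcal/mol at ωB97M-V/def2-TZVP. The blind forecast of 16.0 kcal/mol for the barrier in electronic energy above the reactant at its lowest located minimum at ωB97M-V/def2-TZVP//B3LYP-D3(BJ)/def2-SVP in the gas phase lies 6.4 kcal/mol over the calculated value.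

Does a surrounding continuum move that climb? On the first model, going from the gas phase to the SMD (solvation model based on density) continuum model of acetonitrile at B3LYP-D3(BJ)/def2-SVP, in electronic energy, moves the barrier, counted from the reactant at its lowest located minimum, by 0.9 kcal/mol, which counts as about the same. On a second, going from the gas phase to the SMD (solvation model based on density) continuum model of toluene at B3LYP-D3(BJ)/def2-SVP, in electronic energy, moves the barrier, counted from the reactant at its lowest located minimum, by 0.8 kcal/mol, which counts as about the same.

What does the whole step release? The step comes with a reaction energy of -21.8 kcal/mol in electronic energy between the separate, relaxed molecules of the two sides at ωB97M-V/def2-TZVP//B3LYP-D3(BJ)/def2-SVP in the gas phase.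

How far apart are the two closing atoms at the top of the climb? Against N1-N5 at 1.36 Å at the product end of the path, the optimised structure has N1-N5 at 2.26 Å at the transition state. The forecast of 2.10 Å for N1-N5 is 0.16 Å shorter than the calculated value.

Bond orders are Wiberg bond orders in the IAO basis and charges are IAO charges, at B3LYP-D3(BJ)/def2-SVP. What happens to the charge on the two closing atoms? The calculation has -0.29 e on N1 at the reactant end of the path and -0.24 e on N1 at the transition state. At the other end of the new bond, the path carries -0.04 e on N5 at the reactant end of the path and -0.02 e on N5 at the transition state.

How far has each changing bond come? The closing contact has an N1-N5 bond order of 0.31, and N1-N5 has made 22% of its change in bond order. The remaining three carry a C7-C6 bond order of 1.14, an N1-C7 bond order of 1.78 and an N2-N5 bond order of 2.25. The blind forecast that the transition state would be early holds: the transition state is early.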